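Which bonds change in this ring compound, and what barrier does the calculation give for the step?

Let us start with what the drawing puts on and beside the reacting atoms: `[H]/N=C1\CC(C)[CH:3](C)[N:8]1C>>[H]/N=C1\C[C@H](C)[C-:3](C)[N@H+:8]1C`. What changes in this step is this: a hydrogen-nitrogen bond forms and a carbon-hydrogen bond breaks; the class of this step holds steps that start from one molecule, taken from two public data sets and computed anew, that share one pattern of such changes with it. Membership goes by the changing bonds and by which of them share an atom, not by what else the molecule bears; the largest member has 9 non-hydrogen atoms.

The reactant is a five-membered ring of four carbons and one nitrogen. N8 is the ring nitrogen, and it carries a methyl group. C3 is bonded to N8 and carries a methyl group and the hydrogen H3. On the other side of N8 stands a ring carbon with an exocyclic double bond to an imine nitrogen, and that imine nitrogen bears its own hydrogen. The ring neighbour of C3 beyond N8 is a carbon with a methyl group of its own, and a methylene group links that carbon to the imine carbon. C3 and N8 are directly bonded to each other, so the hydrogen H3 passes between two neighbouring ring atoms. C3-H3 breaks and N8-H3 forms in the same step. In the product, N8 bears the former H3 and a formal positive charge, while C3 has no hydrogen and bears a formal negative charge.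

On geometries from B3LYP-D3(BJ)/def2-SVP throughout: electronic energies in the gas phase, with barriers from the minimum at the reactant end of the path. -1.5 kcal/mol: by so much this step's barrier moves from B3LYP-D3(BJ)/def2-SVP, 91.1 kcal/mol, to ωB97M-V/def2-TZVP, 89.6 kcal/mol. Eight of ten of the 223 steps of its class computed alike show a move between -2.2 kcal/mol and +1.9 kcal/mol, with a median of -0.8 kcal/mol: this step lies inside that span. A median move of -0.8 kcal/mol is less than the scatter around it: the allowance counts for more than the median; the barrier at ωB97M-V/def2-TZVP of a next step computed alike is estimated by its barrier at B3LYP-D3(BJ)/def2-SVP with the class's median added, give or take 2.7 kcal/mol: the sum lay that near in eight of ten or more of the steps counted. Left as it stands, this step's 91.1 kcal/mol at B3LYP-D3(BJ)/def2-SVP lies 1.5 kcal/mol from its barrier at ωB97M-V/def2-TZVP; with the median added the sum reads 90.3 kcal/mol and misses by 0.7 kcal/mol: within the allowance. This step is one of the 223 steps counted.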